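I start at the reactant end. Two molecules, every bond as drawn. One is the ketene `CS[CH:5]=[C:9]=O`. I read it from left to right. A methyl group sits on sulfur, sulfur sits on C5, C5 is double-bonded to C9, and C9 is double-bonded to its own oxygen. The other is the aldehyde `COC(=O)OC[CH:1]=[O:4]`. C1 is double-bonded to O4. A methylene group links C1 to the oxygen of a methyl carbonate group. No atom in either molecule carries a formal charge.

Now the product end, `COC(=O)OC[C@@H:1]1[C@@H:5](SC)[C:9](=O)[O:4]1`. I walk around it atom by atom. C1 is joined to C5. C5 is joined to C9. C9 is joined to O4. O4 is joined back to C1. The product holds a four-membered ring.

So I can list the changes. C5-C1 forms: the carbon bearing sulfur meets the aldehyde carbon. C9-O4 forms: the central ketene carbon meets the aldehyde oxygen. C5-C9 drops to a single bond. C1-O4 drops to a single bond. C9 keeps its double bond to the outer oxygen, now as the carbonyl group of the ring. The methylthio group stays on C5. The carbonate chain stays on C1. C1 and C5 each end up as stereocentres, with a hydrogen on each.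

That is what the drawings tell me. Four questions stay open. How high is the barrier? Where on the path does the transition state lie? Do the bonds change in one stage or in several? Do the two new bonds change together, or one after the other?

I need my conventions in place before I walk the path. The level is B3LYP-D3(BJ)/def2-SVP in the gas phase and the energies are given in electronic energy, unless something else is named; a barrier is counted from the complex of the two partners. By bond order is meant the Wiberg bond order in the IAO basis.

I leave the reactant end and stop at the top of the climb. There I look at the two contacts that will close the ring. 32% into the stretch of the path in which the bonds change, the electronic energy at B3LYP-D3(BJ)/def2-SVP in the gas phase stands at 22.1 kcal/mol above the complex of the two partners; C5-C1 is 2.47 Å long (bond order 0.24), C9-O4 is 1.69 Å long (0.52).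

That stop gives me the height of the step. The calculation puts it at a barrier in electronic energy above the complex of the two partners at B3LYP-D3(BJ)/def2-SVP in the gas phase that comes to 22.1 kcal/mol. Beside it stands a barrier in electronic energy above the complex of the two partners at ωB97M-V/def2-TZVP//B3LYP-D3(BJ)/def2-SVP in the gas phase that comes to 27.6 kcal/mol.

Where does this saddle point lie on the path? The transition state comes at 32% of the stretch of the path in which the bonds change, and judged by how far the bond changes have come, the transition state is early.

Which of the two new bonds has come further at that point? At the transition state, C9-O4 is further along than C5-C1.

I take each new bond on its own now. Where along the path does each reach its midpoint? C9-O4 is half changed at 32% of the stretch of the path in which the bonds change, and C5-C1 is half changed at 49% of that stretch.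

How many stages does the whole change take? Along the path the bonds change in one stage.

I walk on to the far end of the stretch. The four-membered ring is there to inspect, so I look at the same two bonds again. 98% into the stretch of the path in which the bonds change, the electronic energy at B3LYP-D3(BJ)/def2-SVP in the gas phase stands at 6.6 kcal/mol below the complex of the two partners; C5-C1 is 1.65 Å long (bond order 0.90), C9-O4 is 1.38 Å long (1.00).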